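Which bonds are made and broken in the step `C[C:6](C)=[CH2:3].FC(F)(F)[C:9](=[O:4])[O:8][OH:10]>>C[C:6]1(C)[CH2:3][O:10]1.FC(F)(F)[C:9]([OH:4])=[O:8]`, and how high is the barrier at its saddle point?

The step drawn here, read from left to right, is an epoxidation of an alkene by a peracid (the Prilezhaev reaction).

C3-O10 forms, C6-O10 forms and H10-O4 forms. O10-H10 breaks and O10-O8 breaks. C3-C6 drops to a single bond, C9-O4 drops to a single bond and O8-C9 rises to a double bond. Each of these changes belongs to the one step as drawn, and two molecules stand on each side of the arrow, none with a formal charge.

The alkene `C[C:6](C)=[CH2:3]` carries its double bond between C3 and C6. C3 is a methylene end and bears two hydrogens. C6 bears two methyl groups and has no hydrogen of its own. The peracid `FC(F)(F)[C:9](=[O:4])[O:8][OH:10]` is built along the chain C9, O8, O10, H10. C9 bears the trifluoromethyl group, has a double bond to O4 and a single bond to O8. O8 is joined to O10, and O10 bears H10. The two oxygens O4 and O10 are separated by C9 and O8, and H10 stands at the open end of this chain.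

O10 is the atom that changes partners: it starts on O8 and H10, and in the product `C[C:6]1(C)[CH2:3][O:10]1` it closes a three-membered ring with C3 and C6. In that ring C3 keeps its two hydrogens and C6 its two methyl groups. The acid `[O:8]=[C:9]([OH:4])C(F)(F)F` has its double bond from C9 to O8, and O4 now bears the former H10, so the two oxygens on C9 have exchanged their roles. The trifluoromethyl group and both methyl groups stand unchanged on their atoms.

B3LYP-D3(BJ)/def2-SVP for energies, geometries and harmonic frequencies alike, ideal gases at 298.15 K and 1 atm each; in this class two molecules meet at the saddle point, and barriers count from the separated molecules. Added here are the changes in zero-point energy and thermal enthalpy and the entropy term, which is minus the temperature times the change in entropy. In electronic energy 4.7 kcal/mol, in free energy 14.6 kcal/mol: this reaction's correction comes to +9.9 kcal/mol. By itself the entropy term is +9.9 kcal/mol: two molecules that moved freely are one unit at the saddle point, and that motion is now vibration. 177 reactions counted for the class: a median correction of +10.8 kcal/mol, four in five between +10.2 kcal/mol and +11.8 kcal/mol; here it lies under that range. Among these reactions a correction of +10.8 kcal/mol brought the electronic barrier to the one in free energy, within a margin of 1.0 kcal/mol, in at least four cases in five. Here: 4.7 kcal/mol plus 10.8 kcal/mol makes 15.5 kcal/mol, against 14.6 kcal/mol computed: 0.9 kcal/mol apart, inside the margin; the margin is the longer of that range's two sides from the median, so a reaction beyond the end nearer the median can still lie inside it.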